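The question is how high the barrier of the step `c1(OCCOC)ccc(-c2[c:9]([Cl:7])n3nc(ccc3n2)OCc2ccccc2)cc1.c1c[n-:2]cc1>>C(COC)Oc1ccc(-c2[c:9](-[n:2]3cccc3)n3nc(ccc3n2)OCc2ccccc2)cc1.[Cl-:7]` comes out and how long C9-N2 and C9-Cl7 are at the saddle point.

The forecaster could see the structures and the bonds that change; it could see no number of the calculation. The step is an attack of an anion on an aromatic carbon that bears a halogen. In the substrate, C9 carries Cl7 and belongs to the five-membered ring of the fused bicycle, between the bridgehead nitrogen and the carbon that bears the aryl group. In the pyrrolide, the formal negative charge stands on N2. C9-N2 forms, C9-Cl7 breaks, and the other product is chloride.

The forecaster judged the site to be only moderately activated. Addition at C9 should place negative charge on the neighbouring carbon. The forecaster reasoned that this charge could spread through the imine nitrogen into the diazine ring. It reasoned that the bridgehead nitrogen would help by inductive withdrawal from C9. The alkoxy-substituted aryl group and the benzyloxy group should slightly oppose the uptake of charge. The forecaster thought the pyrrolide a poor nucleophile, being a delocalised and fairly weak anion. It thought chloride a good leaving group. The forecaster reasoned that a poor nucleophile and a modest acceptor would call for substantial formation of C9-N2 and noticeable stretching of C9-Cl7 at the saddle point. It expected ion-dipole attraction to stabilise the two partners, and it reasoned that the barrier must overcome that stabilisation. It also expected a small entropic penalty for tightening the pair.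

Coordinates and energies come from OrbMol v2, which is a neural network potential. Throughout, counting starts at the partners' complex, in gas-phase free energy (1 atm, 298 K, low modes treated after Grimme). The step has a barrier that comes to 18.1 kcal/mol. The blind guess of 24.0 kcal/mol for the barrier came out 5.9 kcal/mol too high. For the energy of the whole step, the calculation returns a -39.3 kcal/mol reaction energy between the path's two minima, with the products still together as one complex. Only one starting conformer and arrangement of the partners was followed.

Now the two bonds. Wiberg bond orders and charges come from GFN2-xTB. The saddle point has C9-N2 with a bond order of 0.39 at the saddle and C9-Cl7 with a bond order of 0.92.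

The new bond comes with a C9-N2 separation of 1.40 Å at the product end and a C9-N2 distance of 1.95 Å at the saddle. The forecast of 1.85 Å for C9-N2 lay 0.10 Å too short. The bond to chlorine shows C9-Cl7 measuring 1.70 Å at the reactant end of the path and a C9-Cl7 distance of 1.76 Å at the transition state. The guess of 2.10 Å for C9-Cl7 ended up 0.34 Å too long. The potential aims to copy ωB97M-V in def2-TZVPD. To agree with DFT on like steps, the energy of the saddle point was lowered by three tenths of a kcal/mol.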